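Note to self on this one. The forecaster could see the structures, which bonds change, the level, the medium and what was asked. It could not see a single number from the calculation: no energy, no length, no orbital. So its forecast can only come from reading the drawing.

The step as drawn: `O=c1o[c:6](C(F)(F)F)[cH:8][cH:4][cH:3]1.CC(=O)[C:7]#[CH:2]>>CC(=O)[C:7]1=[CH:2][C@H:3]2C(=O)O[C@:6]1(C(F)(F)F)[CH:8]=[CH:4]2`. The step drawn here, read from left to right, is a Diels-Alder reaction of a 2-pyrone with an alkyne. Partner A is `O=c1[cH:3][cH:4][cH:8][c:6](C(F)(F)F)o1`, which bears C3, C4, C6 and C8, and partner B is `[CH:2]#[C:7]C(C)=O`, which bears C2 and C7.

Reading the drawing, then. Partner A is a six-membered ring with one ring oxygen. The carbonyl carbon stands between that oxygen and C3, and C6 stands on the other side of the oxygen and bears the trifluoromethyl group. In partner B, C7 bears the acetyl group and C2 is the terminal alkyne carbon with its hydrogen. Two bonds form, C3-C2 and C6-C7. The product is bicyclic, with the ester link bridging C3 and C6. C4-C8 gains double-bond character, and C2-C7 ends up drawn double.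

Now the forecaster's line of thought. The forecaster reasoned that both partners were electron-poor. It thought of the lactone carbonyl and the trifluoromethyl group on partner A and of the acetyl group on partner B. Two electron-poor components should match weakly in their orbitals, and that should push the barrier up. The forecaster concluded with one figure for that barrier, counted from the complex of the two partners.

The forecaster argued that the two new bonds should not develop evenly. It reasoned that C2 was the open terminal carbon at the far end of the conjugated ynone and so the most able to accept electron density from the ring. It expected a mismatch at the other end, since C6 would carry the strongly withdrawing trifluoromethyl group and C7 would carry the acetyl group. The forecaster expected C3-C2 to be the shorter of the two at the saddle point and C6-C7 the longer, and it guessed a distance for each.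

Then the look of the saddle point. The forecaster pictured alkyne carbons staying close to linear and a ring only slightly puckered. The forecaster concluded that the geometry would lie midway between reactants and product, which would make the transition state central.

Over to the calculation. The path runs in one stage. The saddle point carries a single imaginary frequency of 463i cm-1.

Now the height of the climb. The level is ωB97M-V/def2-TZVP//B3LYP-D3(BJ)/def2-SVP in the gas phase and the energies are given in electronic energy, unless something else is named; a barrier is counted from the complex of the two partners. Seen from the separated molecules, the calculation has a 15.0 kcal/mol barrier in electronic energy above the separated molecules at B3LYP-D3(BJ)/def2-SVP in the gas phase. From the complex, the climb comes out as a 27.3 kcal/mol barrier in electronic energy above the complex of the two partners at ωB97M-V/def2-TZVP//B3LYP-D3(BJ)/def2-SVP in the gas phase. The blind forecast of 27.0 kcal/mol for the barrier in electronic energy above the complex of the two partners at ωB97M-V/def2-TZVP//B3LYP-D3(BJ)/def2-SVP in the gas phase was 0.3 kcal/mol too low, which counts as a hit.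

The whole step comes with a reaction energy in electronic energy between the minima at the two ends of the path at ωB97M-V/def2-TZVP//B3LYP-D3(BJ)/def2-SVP in the gas phase that comes to -33.8 kcal/mol.

What does each partner pay at the saddle point? The electronic distortion energy of partner B at B3LYP-D3(BJ)/def2-SVP in the gas phase, 13.4 kcal/mol, is smaller than that of partner A, 19.0 kcal/mol. Against that stands an electronic interaction energy of -17.5 kcal/mol between the two distorted partners at the transition state at B3LYP-D3(BJ)/def2-SVP in the gas phase. For the frontier orbitals, the gap from the HOMO of partner A to the LUMO of partner B at B3LYP-D3(BJ)/def2-SVP, 5.5 eV, is larger than the gap from the HOMO of partner B to the LUMO of partner A at B3LYP-D3(BJ)/def2-SVP, 4.9 eV.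

On to the geometry, with the finished bonds as the yardstick: the optimised product has C3-C2 measuring 1.51 Å at the product end of the path and C6-C7 measuring 1.54 Å. At the saddle point the calculation has C3-C2 measuring 2.13 Å at the transition state. The forecast of 2.15 Å for C3-C2 was 0.02 Å too long, which counts as a hit. The other new bond comes with C6-C7 measuring 2.33 Å. The forecast of 2.40 Å for C6-C7 was 0.07 Å too long, which counts as a hit.

Distances next get a second reading through the electrons. The bond orders are of Wiberg's kind, in the IAO basis and the charges are IAO charges, at B3LYP-D3(BJ)/def2-SVP. The bond order of C3-C2 at the transition state, 0.38, is larger than that of C6-C7, 0.28. In the old ring and the alkyne, the computed structure has a bond order of 1.45 for C4-C8 at the transition state, a bond order of 1.37 for C3-C4 and a bond order of 1.38 for C8-C6, and beside them stands a bond order of 2.41 for C2-C7. In the imaginary mode, of the stretching of the two forming bonds in the imaginary mode, C3-C2 makes up 59%.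

How far along is the whole thing? C3-C2 has covered 38% of the way to its product bond order at the transition state, and C6-C7 has covered 29% of the way to its product bond order. The two forming bonds have made 33% of their change in bond order on average. The blind forecast that the transition state would be central does not hold: the saddle point is early.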